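Start at the reactant end of the path, with every bond still as drawn on the left of this scheme: `[Cl:2][C:3][Cl:7].FC(F)(F)[C:4]#[C:1]C1OCCO1>>FC(F)(F)[C:4]1=[C:1](C2OCCO2)[C@@:3]1([Cl:2])[Cl:7]`. As drawn, from left to right, this step is an addition of a singlet carbene to an alkyne (a cyclopropene forms).

On the left stand two molecules. The first is dichlorocarbene, `[Cl:2][C:3][Cl:7]`: C3 is a carbon with two bonds, one to Cl2 and one to Cl7, and it carries nothing else. The two chlorines on it are alike as drawn. The second is the alkyne `FC(F)(F)[C:4]#[C:1]C1OCCO1`, in which C4 and C1 are joined by a triple bond and neither of them carries a hydrogen.

The two ends of that triple bond bear different groups. C4 bears a trifluoromethyl group: one carbon with three fluorines on it, joined to C4 by a single bond. C1 bears a dioxolane ring, a five-membered ring of three carbons and two oxygens. The ring is tied to C1 through its carbon that stands between the two oxygens. That acetal carbon carries one hydrogen, and it is the atom right next to C1. Each alkyne carbon thus has one substituent, so the carbene carbon meets two different partners at the two ends of the triple bond.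

On the right stands one molecule, `FC(F)(F)[C:4]1=[C:1](C2OCCO2)[C@@:3]1([Cl:2])[Cl:7]`. Reading across the scheme, two bonds form: C3-C4 and C3-C1. Both start at the carbene carbon, so C3 ends with four bonds, to Cl2, Cl7, C4 and C1. The atoms C1, C3 and C4 make up a three-membered ring in the product. C4-C1 drops to a double bond and lies inside that ring. As drawn, no bond breaks: Cl2 and Cl7 stay on C3, the trifluoromethyl group stays on C4, and the dioxolane ring stays on C1. No hydrogen moves and no atom leaves, and every atom on the left is found again in the one product on the right. No formal charges are drawn on either side.

Counted from the complex of the two partners, the energies are electronic, at B3LYP-D3(BJ)/def2-SVP in the gas phase; how far a bond has come is measured by the share made of its change in Wiberg bond order from end to end of the path. The step has a barrier of 1.6 kcal/mol and a reaction energy of -68.0 kcal/mol. The saddle point has C3-C4 at 2.28 Å (bond order 0.20) and C3-C1 at 2.74 Å (bond order 0.16). The 207 steps of its class, computed alike, have a median of 27% for how far the two forming bonds have come at the saddle point, and eight of ten lie between 20% and 36%; here it is 17% on the mean: this step lies under the lower end of that span. Cut in two at their median reaction energy, -55.8 kcal/mol, these steps part so: the more downhill half has its saddle points at a median of 25%, the other half at 32%: in this class the bonds have come less far at the saddle points of the more downhill steps; this step is of the more downhill half. Three classes, computed alike and ordered by their median reaction energies, each with that median and, behind it, the median of how far the bonds have come at its saddle points: this step's class, 207 steps: -55.8 kcal/mol, 27%; a 1,3-dipolar cycloaddition of a sulfine (a thiocarbonyl oxide) to an alkene, 511 steps: -32.1 kcal/mol, 37%; a retro-hetero-Diels-Alder loss of carbon dioxide from a 3,6-dihydro-2-pyranone to a diene, 494 steps: -0.4 kcal/mol, 53%. A next step of this step's class has 9 points to allow for around the class's median: eight of ten or more of its steps keep within that; less far the more downhill that next step is. At the more reliable ωB97M-V/def2-TZVP the median reaction energy for the 1,3-dipolar cycloaddition of a sulfine to an alkene would be about -28 kcal/mol in place of -32.1 kcal/mol.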